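The reactant `C[C:1]1=[C:5](N)[CH2:4][NH:7][CH:2]1N` is a five-membered ring made of four carbon atoms and one nitrogen atom. C1 carries a methyl group and is joined by a double bond to C5, which carries an amino group. C5 is bonded to the methylene carbon C4, C4 to the ring nitrogen N7, and N7 to C2, which bears a second amino group and closes the ring back to C1. The ring nitrogen thus stands between two carbon atoms, each of which is also attached to one end of the double bond.

The whole step is written as `C[C:1]1=[C:5](N)[CH2:4][NH:7][CH:2]1N>>N[CH-:2][NH+:7]=[CH2:4].C[C-:1]=[C:5]=[NH2+]`. Two ring bonds are given up in it. C2-C1 breaks, and C4-C5 breaks. The ring thereby falls into two fragments. One fragment, `N[CH-:2][NH+:7]=[CH2:4]`, keeps C2, N7 and C4 in a chain, drawn with a negative formal charge on C2 and a positive one on N7, and it retains the amino group on C2. The other fragment, `C[C-:1]=[C:5]=[NH2+]`, keeps C1 and C5 with the methyl group, drawn with a negative formal charge on C1 and a positive one on the former amino nitrogen. At the saddle point the reacting atoms C1, C2, N7, C4 and C5 form a ring of five atoms.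

Two neutral, charge-separated fragments arise from one closed-shell ring. How high is the saddle point between them, and where does the product end of the path lie? How does each answer move when the same stationary points are evaluated at another level? A convention is needed for the energies: barriers are counted from the minimum at the reactant end of the path; unless something else is named they are given in electronic energy, in the gas phase, at B3LYP-D3(BJ)/def2-SVP. For the climb to the saddle point the calculation gives a 90.5 kcal/mol barrier in electronic energy above the minimum at the reactant end of the path at B3LYP-D3(BJ)/def2-SVP in the gas phase. For the fragmentation as a whole it gives a reaction energy of 78.5 kcal/mol in electronic energy between the minima at the two ends of the path at B3LYP-D3(BJ)/def2-SVP in the gas phase.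

The nearest variant omits the dispersion correction and yields a 91.0 kcal/mol barrier in electronic energy above the minimum at the reactant end of the path at B3LYP/def2-SVP//B3LYP-D3(BJ)/def2-SVP in the gas phase. On the role of that term, at B3LYP-D3(BJ)/def2-SVP, in electronic energy, the D3(BJ) dispersion term moves the barrier, counted from the minimum at the reactant end of the path, by 0.5 kcal/mol, which counts as about the same. The matching result for the two ends of the path is a reaction energy of 76.4 kcal/mol in electronic energy between the minima at the two ends of the path at B3LYP/def2-SVP//B3LYP-D3(BJ)/def2-SVP in the gas phase.

Next come the two single-point levels. The calculation gives a 92.5 kcal/mol barrier in electronic energy above the minimum at the reactant end of the path at M06-2X/def2-TZVP//B3LYP-D3(BJ)/def2-SVP in the gas phase, accompanied by a reaction energy of 81.9 kcal/mol in electronic energy between the minima at the two ends of the path at M06-2X/def2-TZVP//B3LYP-D3(BJ)/def2-SVP in the gas phase. As for the shift, set against B3LYP-D3(BJ)/def2-SVP, M06-2X/def2-TZVP//B3LYP-D3(BJ)/def2-SVP raises the barrier, counted from the minimum at the reactant end of the path, by 1.9 kcal/mol, both in electronic energy in the gas phase. The remaining level gives a 97.8 kcal/mol barrier in electronic energy above the minimum at the reactant end of the path at ωB97M-V/def2-TZVP//B3LYP-D3(BJ)/def2-SVP in the gas phase. Its result for the fragmentation is a reaction energy of 86.9 kcal/mol in electronic energy between the minima at the two ends of the path at ωB97M-V/def2-TZVP//B3LYP-D3(BJ)/def2-SVP in the gas phase. As for its shift, set against B3LYP-D3(BJ)/def2-SVP, ωB97M-V/def2-TZVP//B3LYP-D3(BJ)/def2-SVP raises the barrier, counted from the minimum at the reactant end of the path, by 7.2 kcal/mol, both in electronic energy in the gas phase.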